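Put yourself in the forecaster's seat. It could see the structures, the bonds that change, the level and the medium, and it could see no number of the calculation. The reaction it had in front of it is this: `CO[C:6](=[CH2:3])[O:8][CH2:1][C:2](c1cccc([N+](=O)[O-])c1)=[CH2:5]>>CO[C:6]([CH2:3][CH2:5][C:2](c1cccc([N+](=O)[O-])c1)=[CH2:1])=[O:8]`. The step drawn here, read from left to right, is a Claisen-type [3,3]-sigmatropic rearrangement of an allyl vinyl or allyl aryl ether, sulfide or amine.

Read the drawing with me. C6 carries the methoxy group, and it is double-bonded to C3 and single-bonded to O8. O8 is joined to C1, and C1 is joined to C2. C2 holds the nitrophenyl ring and a double bond to C5. What has to change? C3-C5 forms and O8-C1 breaks. C6-O8 rises to a double bond and C1-C2 rises to a double bond. C3-C6 drops to a single bond and C2-C5 drops to a single bond.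

So what can you reason out from the drawing alone? The forecaster reasoned that the methoxy group on C6 would donate into the developing carbonyl. It reasoned that this donation would loosen O8-C1 early. It mistakenly placed the developing allylic character at C2, though an allyl unit carries its charge or radical on its ends, here C1 and C5, and so it expected the nitrophenyl group on C2 to stabilize that character, and the electron-poor ring to do so slightly better than a plain phenyl. On that reasoning, both groups should lower the barrier below that of an unsubstituted allyl vinyl ether. The forecaster concluded that the transition state would be looser, with the carbon-oxygen bond well stretched and the new carbon-carbon bond still long. It judged that bond breaking would be well advanced and that bond forming would not. The forecaster inferred a transition state best called central.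

Now to the calculation, where energies are given in electronic energy with zero-point energy at ωB97M-V/def2-TZVP//B3LYP-D3(BJ)/def2-SVP in the gas phase and a barrier is counted from the reactant at its lowest located minimum, unless something else is named. How high is the climb? The calculation gives a barrier of 21.8 kcal/mol above the reactant at its lowest located minimum, in electronic energy with zero-point energy at ωB97M-V/def2-TZVP//B3LYP-D3(BJ)/def2-SVP in the gas phase. The blind forecast of 23.0 kcal/mol for the barrier in electronic energy with zero-point energy above the reactant at its lowest located minimum at ωB97M-V/def2-TZVP//B3LYP-D3(BJ)/def2-SVP in the gas phase proved 1.2 kcal/mol too high, which counts as a hit. For the step as a whole, you then have a -35.8 kcal/mol reaction energy between the reactant and the product, each at its lowest located minimum, in electronic energy with zero-point energy at ωB97M-V/def2-TZVP//B3LYP-D3(BJ)/def2-SVP in the gas phase. The path runs in one stage.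

What about the distances? Take the bond that breaks. The path opens with an O8-C1 distance of 1.44 Å at the reactant end of the path, and the saddle region has an O8-C1 distance of 1.80 Å at the transition state. The forecast of 2.02 Å for O8-C1 proved 0.22 Å too long. Now take the new bond. The optimised product end has a C3-C5 distance of 1.54 Å at the product end of the path, and the saddle region has a C3-C5 distance of 2.37 Å at the transition state. The forecast of 2.30 Å for C3-C5 proved 0.07 Å too short, which counts as a hit.

Distances tell you only part of the story, so turn to bond orders and charges, and here the charges are IAO charges and the bond orders are of Wiberg's kind, in the IAO basis, at B3LYP-D3(BJ)/def2-SVP. The two bonds that become double stand at a C6-O8 bond order of 1.29 at the transition state and a C1-C2 bond order of 1.27. The two that become single stand at a C3-C6 bond order of 1.48 and a C2-C5 bond order of 1.53. The bonds being made and broken show a C3-C5 bond order of 0.29 and an O8-C1 bond order of 0.52. Now look at the charges on the atoms of the breaking bond. The oxygen carries -0.37 e on O8 at the reactant end of the path and -0.43 e on O8 at the transition state. Its carbon partner carries -0.05 e on C1 at the reactant end of the path and -0.10 e on C1 at the transition state.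

How far along is the step at its summit? C3-C5 has made 30% of its change in bond order, and O8-C1 has made 43% of its change in bond order. The two forming and breaking bonds have made 36% of their change in bond order on average. Alongside these stands a synchronicity of 0.82 at the transition state. The blind forecast that the transition state would be central does not hold: the transition state is early.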